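`C[C:7]1=[C:1](c2cccc([N+](=O)[O-])c2)[CH2:3][O:5][S@:2](=O)[CH2:4]1>>C[C:7]([C:1](c1cccc([N+](=O)[O-])c1)=[CH2:3])=[CH2:4].O=[S:2]=[O:5]`

`COc1cccc([C:1]2=[C:7](C)[CH2:4][S@@:2](=O)[O:5][CH2:3]2)c1>>COc1cccc([C:1]([C:7](C)=[CH2:4])=[CH2:3])c1.O=[S:2]=[O:5]`

The pair shown is made of two reactions of a single class: each time, from left to right as drawn, a retro-hetero-Diels-Alder loss of sulfur dioxide from a sultine to a diene.

The 3-nitrophenyl member and the 3-methoxyphenyl member share one core. The left-hand side of each is a single molecule, a six-membered ring of the atoms C1, C3, O5, S2, C4 and C7, with a double bond between C7 and C1, a methyl group on C7 and a further oxygen on S2. The right-hand side of each is two molecules: sulfur dioxide, which holds S2 and O5, and an open-chain diene with the carbon chain C3, C1, C7, C4, whose ends C3 and C4 are methylene groups. Two bonds of the ring break, C4-S2 and C3-O5, and no bond joins atoms that are unbonded on the left-hand side. C1-C3 rises to a double bond, C4-C7 rises to a double bond and O5-S2 rises to a double bond, while C7-C1 drops to a single bond. The members differ in one group, the aryl group on C1: a phenyl ring with a nitro group in the 3-nitrophenyl member and a phenyl ring with a methoxy group in the 3-methoxyphenyl member. On each side of each reaction this aryl group sits directly on C1, an atom whose bonds change. The nitro or methoxy group lies further off, with three ring carbons between it and C1.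

The structures of reactants and products were optimised once, at B3LYP-D3(BJ)/def2-SVP, and their harmonic frequencies come from that level too; the level B3LYP-D3(BJ)/def2-SVP and the gas phase are common to the four reaction energies; for both members the reaction energy is taken between the separate, relaxed molecules of the two sides, right-hand side less left-hand side; a difference of 1.0 kcal/mol or less is too close to call; above that, the lower reaction energy is the more negative or less positive one; in the free energies the temperature is 298.15 K and each molecule is an ideal gas at 1 atm; where one molecule becomes two, vibration is traded for the free motion of a further molecule, and the entropy so gained puts the reaction energy in free energy below the electronic one.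

The 3-nitrophenyl member's reaction energy in electronic energy amounts to 16.5 kcal/mol, the 3-methoxyphenyl member's to 17.3 kcal/mol; neither is named as the lower, since 0.8 kcal/mol is too close to call.

Taken in free energy, the reaction energy is 0.8 kcal/mol in the 3-nitrophenyl member's case and 2.3 kcal/mol in the 3-methoxyphenyl member's; the difference comes to 1.5 kcal/mol, and the lower value belongs to the 3-nitrophenyl member.

Subtracting the 3-nitrophenyl member's reaction energy from the 3-methoxyphenyl member's gives the energy of a formal exchange: the 3-methoxyphenyl member's reaction forwards, the 3-nitrophenyl member's backwards.

The step from electronic energy to free energy changes the reaction energy of the 3-nitrophenyl member by -15.7 kcal/mol and that of the 3-methoxyphenyl member by -15.0 kcal/mol; with its sign, the difference is +0.8 kcal/mol before and +1.5 kcal/mol after the change, 0.7 kcal/mol apart.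

Within the class (240 counted pairs from 221 reactions), a pair's difference changes by a median of 0.4 kcal/mol, against 16.3 kcal/mol for a reaction energy alone, both as sizes; in eight pairs out of ten the change is 0.7 kcal/mol or less; for the 132 pairs that can be ranked in electronic energy, the ranking in free energy is the same in 121, reversed in none and too close to call in 11; the pairs counted for the class include this pair.

If a further pair from the class is to be judged, the difference in free energy can be put equal to the one in electronic energy, a rule that is off by 0.7 kcal/mol or less eight times out of ten; the lower member stays the lower in 121 of 132 pairs that can be ranked; a difference changes by 0.4 kcal/mol in the median, a reaction energy on its own shifts by 16.3 kcal/mol: at least twice as much; the counts compare one setting with the other and give no verdict on the harmonic treatment.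

The rule, applied to this pair, misses by 0.7 kcal/mol, within the 0.7 kcal/mol allowed; and a ranking is possible in free energy (the 3-nitrophenyl member lower) but not in electronic energy.

How often such an estimate holds was counted on some computed cases of the class; for further cases it may hold less often.

The def2-SVP basis is too small for the bonds of oxidised sulfur. On the same geometries the more reliable ωB97M-V/def2-TZVP gives electronic reaction energies of +10.0 kcal/mol for the 3-nitrophenyl member and +10.8 kcal/mol for the 3-methoxyphenyl member. In free energy that makes -5.7 kcal/mol for the 3-nitrophenyl member and -4.2 kcal/mol for the 3-methoxyphenyl member, which is downhill, not uphill.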